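The question is what the step `FC(F)/[N:5]=[CH:1]/[CH:4]=[CH:6]\[O:7][SiH3:3]>>FC(F)[N:5](/[CH:1]=[CH:4]\[CH:6]=[O:7])[SiH3:3]` does to its bonds and what barrier the calculation gives it. N5-Si3 has to be made and O7-Si3 has to be broken. As drawn, from left to right, this step is a 1,5-shift of a silyl group from oxygen to nitrogen. The reactant is an open chain. N5 carries a difluoromethyl group and a double bond to C1, C1 is joined to C4 by a single bond, and a double bond links C4 to C6, with C1 and O7 cis across it. O7 stands on C6 and bears the silyl group, Si3 with its three hydrogens. In the step, N5-C1 drops to a single bond, C1-C4 rises to a double bond, C4-C6 drops to a single bond and C6-O7 rises to a double bond. The product is an aldehyde at C6, and N5 now bears Si3, the difluoromethyl group and C1. Barriers from the reactant at its lowest located minimum, in electronic energy, in the gas phase, on geometries optimised at B3LYP-D3(BJ)/def2-SVP. At M06-2X/def2-TZVP this step's barrier is 4.5 kcal/mol, at ωB97M-V/def2-TZVP 3.6 kcal/mol: a move by -0.9 kcal/mol. Among the 64 steps of its class computed alike the median move is -1.2 kcal/mol; between -1.8 kcal/mol and -0.7 kcal/mol lie eight of ten: this step lies inside that span. An estimate for a next step of the class computed alike: its barrier at M06-2X/def2-TZVP and the class's median on top, 0.6 kcal/mol either way, for the barrier at ωB97M-V/def2-TZVP; eight of ten or more of the counted steps bear that out. Left as it stands, this step's 4.5 kcal/mol at M06-2X/def2-TZVP lies 0.9 kcal/mol from its barrier at ωB97M-V/def2-TZVP; adding the median gives 3.3 kcal/mol and leaves 0.3 kcal/mol: within the allowance. This step is itself among the 64 steps counted.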